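Here is the drawing you asked about, and your question was what this palladium compound does next: `[Pd:2]([CH2:3][CH2:6]c1c(-c2nc(Nc3cc(C)ccc3)sc2)ccnc1)([Br:5])<-[P:4](C(C)(C)C)(C(C)(C)C)C>>[PdH:2]<-1([Br:5])(<-[P:4](C(C)(C)C)(C)C(C)(C)C)<-[CH:6](c2cnccc2-c2nc(sc2)Nc2cc(ccc2)C)=[CH2:3]1`. Let us walk along the left-hand structure, starting at its far end, the methyl group on the benzene ring. That ring carries a nitrogen, meta to the methyl, and this nitrogen bears a hydrogen and links the benzene ring to a thiazole at the carbon between the ring sulfur and the ring nitrogen. The thiazole then holds a pyridine, and on the pyridine the neighbouring ring carbon carries C6. C6 bears H6 and is bonded to C3, and C3 is bonded to Pd2, where the walk ends. Neither the pyridine nitrogen, the thiazole nitrogen nor the sulfur is bonded to the metal. The origin of coordinates and energies is a neural network potential named OrbMol v2. Now read what surrounds the metal. The ligands of Pd2 at the start include di-tert-butylmethylphosphine and bromide. The step is the loss of a beta hydrogen from a palladium alkyl to the metal. In the drawing Pd2-H6 forms while C6-H6 breaks; C6 joins Pd2 as part of the bound alkene.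

Does Pd2 touch anything beyond its drawn bonds? At the start H6 and C6 are held by Pd2 in an agostic contact that is not drawn. How are the groups placed around Pd2? At the start C3 stands across Pd2 from P4, at the end the former H6 from Br5, and no rearranged form was computed.

Follow the travelling hydrogen first. C6-H6 moves from 1.20 Å in the starting form to 1.63 Å at the top of the barrier. Then look at it from the metal's side. Pd2-H6 is 1.55 Å at the top of the barrier and 1.52 Å in the final form. Now take the chain that becomes the alkene. Pd2-C6 is 2.31 Å in the starting form and 2.26 Å at the top of the barrier. Pd2-C3 stands at 2.14 Å at the top of the barrier, against 2.01 Å in the starting form and 2.32 Å in the final form. C3-C6 goes from 1.48 Å through 1.40 Å at the top of the barrier to 1.36 Å. Last come the other ligands on the metal. At the top of the barrier Pd2-P4 reads 2.33 Å; it is 2.40 Å in the starting form and 2.28 Å in the final form. Pd2-Br5 measures 2.51 Å at the top of the barrier, against 2.46 Å in the starting form and 2.55 Å in the final form. An angle finishes the picture. At the top of the barrier the angle P4-Pd2-H6 is 84°, in the final form 73°.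

OrbMol v2 aims to copy ωB97M-V/def2-TZVPD; a small network taught at this level on like steps corrected its electronic energies. What does the climb cost? Counting starts at the starting form, with gas-phase electronic energy. This step passes over a 1.9 kcal/mol barrier. The barrier comes from one initial conformer. And where does it end up? The second minimum sits 1.3 kcal/mol below the first. What cautions go with these energies? One barrier of the step, forward or back, is near the error of the method. Zero-point energy is left out of the electronic energies, and a hydrogen moves in this step.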